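`[H]/N=[C:1](/C)[CH2:7][NH:4][CH2:6][OH:9]`

Three bonds carry this step as drawn. C1-O9 forms, C6-O9 breaks and C7-C1 breaks. The starting molecule is `[H]/N=[C:1](/C)[CH2:7][NH:4][CH2:6][OH:9]`, a chain in which the imine carbon C1 is joined to the methylene C7, C7 to the amine nitrogen N4, N4 to the methylene C6, and C6 to the hydroxyl oxygen O9.

What does this rearrangement of bonds leave? The hydroxyl group passes from C6 to C1, and the chain is cut on both sides of the three atoms in its middle. One fragment is `[H]/N=[C:1](/C)[OH:9]`, in which C1 keeps its imine nitrogen and its methyl group and now bears O9. The other fragment is `[NH+:4]([CH2-:6])=[CH2:7]`, drawn with a positive formal charge on N4 and a negative one on C6. C7-N4 rises to a double bond in that drawing.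

Where do the structures come from? The saddle point and the minima on both sides of it were optimised at B3LYP-D3(BJ)/def2-SVP in the gas phase, and the other levels are single points on those structures. As a convention for what comes next, energies are given in electronic energy at B3LYP-D3(BJ)/def2-SVP in the gas phase, unless something else is named, and a barrier is counted from the minimum at the reactant end of the path.

Two questions are open. What does the dispersion term do to the height of the saddle point? What does a change of level on the same structures do to it?

On the dispersion term: at B3LYP-D3(BJ)/def2-SVP, in electronic energy, the D3(BJ) dispersion term moves the barrier, counted from the minimum at the reactant end of the path, by 0.6 kcal/mol, which counts as about the same.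

On the other change of level: set against B3LYP-D3(BJ)/def2-SVP, M06-2X/def2-TZVP//B3LYP-D3(BJ)/def2-SVP raises the barrier, counted from the minimum at the reactant end of the path, by 1.2 kcal/mol, both in electronic energy in the gas phase.

How high, then, is the barrier itself at each level? Here the calculation finds that, keeping the structures of the saddle point and of the minima on both sides as B3LYP-D3(BJ)/def2-SVP gave them, the barrier in electronic energy above the minimum at the reactant end of the path in the gas phase is 68.0 kcal/mol at B3LYP-D3(BJ)/def2-SVP, 68.5 kcal/mol at B3LYP/def2-SVP and 69.2 kcal/mol at M06-2X/def2-TZVP.

What does the step cost between its two end points? At the level of the geometries the computed result is a reaction energy of 30.0 kcal/mol in electronic energy between the minima at the two ends of the path at B3LYP-D3(BJ)/def2-SVP in the gas phase. With the dispersion term left out, the calculation has a reaction energy of 28.8 kcal/mol in electronic energy between the minima at the two ends of the path at B3LYP/def2-SVP//B3LYP-D3(BJ)/def2-SVP in the gas phase. The remaining single points yield a reaction energy of 35.7 kcal/mol in electronic energy between the minima at the two ends of the path at M06-2X/def2-TZVP//B3LYP-D3(BJ)/def2-SVP in the gas phase.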